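Bonds to make and break in `CN1[CH2:6][C:5](c2cccc(Cl)c2)=[C:3](C)[CH2:9]1>>Cn1[cH:6][c:5](-c2cccc(Cl)c2)[c:3](C)[cH:9]1.[H][H]`: H6-H9 forms, H6-C6 breaks and C9-H9 breaks. The reactant `CC1=C(c2cccc(Cl)c2)CN(C)C1` is a dihydropyrrole, the ring product `Cc1cn(C)cc1-c1cccc(Cl)c1` is a pyrrole, and the small product `[H][H]` is dihydrogen. As drawn, from left to right, this step is a loss of dihydrogen from a five-membered ring (a 1,4-elimination across the ring).

Walking round the reactant's ring by labels: the nitrogen, then C6, C5, C3, C9, and back to the nitrogen. The nitrogen carries a methyl group. None of the bonds to the nitrogen is drawn as changing, and it stays a ring member in the product.

C6 and C9 are the two methylene carbons, each bonded directly to the nitrogen. They are the two ends of the four-carbon run C6, C5, C3, C9, and the nitrogen links them, so H6 and H9 start out on separate carbons and share no bond in the reactant. H6 leaves C6 and H9 leaves C9. Each of these carbons keeps its other hydrogen, which ends up as a ring hydrogen of the pyrrole. Neither carbon bears any substituent beyond its hydrogens and its ring bonds.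

C5 and C3 are the alkene carbons, joined by the one double bond drawn in the reactant ring. They carry the substituents. C5 bears a chlorophenyl group, with the chlorine meta to the bond that joins that benzene ring to C5. C3 bears a methyl group. The two sides of the ring therefore differ: C6 is next to the carbon with the chlorophenyl group, and C9 is next to the carbon with the methyl group.

Now the carbon skeleton, reading the product in its drawing with alternating bonds. C6-C5 rises to a double bond. C3-C9 rises to a double bond. C5-C3 drops to a single bond. So one ring double bond goes in and two come out. These six bond changes all lie in the same step. The chlorophenyl group and the two methyl groups just ride along, with no bond of theirs on the list of changes.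

Counted from the minimum at the reactant end of the path, the energies are electronic, at B3LYP-D3(BJ)/def2-SVP in the gas phase; how far a bond has come is measured by the share made of its change in Wiberg bond order from end to end of the path. 45.6 kcal/mol is the barrier, +4.3 kcal/mol the reaction energy. The saddle point in numbers: H6-H9 1.11 Å (bond order 0.40), H6-C6 1.50 Å (bond order 0.48) and C9-H9 1.52 Å (bond order 0.47). There the three forming and breaking bonds have come 45% of their way on the mean; in its class, 128 steps computed alike, the median is 47% and eight of ten lie between 45% and 55%: this step lies at the lower edge of that span, within a point of its end. Cut in two at their median reaction energy, +10.1 kcal/mol, these steps part so: the less uphill half has its saddle points at a median of 45%, the other half at 48%: in this class the bonds have come less far at the saddle points of the less uphill steps; this step is of the less uphill half. Three classes, computed alike and ordered by their median reaction energies, each with that median and, behind it, the median of how far the bonds have come at its saddle points: a 1,3-dipolar cycloaddition of a sulfine (a thiocarbonyl oxide) to an alkyne, 405 steps: -57.5 kcal/mol, 30%; a hetero-Diels-Alder reaction of a diene with a heterodienophile, 614 steps: -15.4 kcal/mol, 43%; this step's class, 128 steps: +10.1 kcal/mol, 47%. On a next step of this step's class allow for 8 points to either side of the class's median: eight of ten or more of its steps lie within that; less far the less uphill that next step is. At the more reliable ωB97M-V/def2-TZVP the median reaction energy for the 1,3-dipolar cycloaddition of a sulfine to an alkyne would be about -50 kcal/mol in place of -57.5 kcal/mol.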